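`O=[C:4]=[CH:6]/[CH:8]=[CH:3]\[CH:1]=[CH:5]\C(F)(F)F`

Let us start at the board with the one new bond we have to make, C4-C5, and note that nothing in this drawing breaks outright: `O=[C:4]=[CH:6]/[CH:8]=[CH:3]\[CH:1]=[CH:5]\C(F)(F)F>>O=[C:4]1[CH:6]=[CH:8][CH:3]=[CH:1][C@@H:5]1C(F)(F)F`. The remaining changes are changes of bond order. C4-C6, C8-C3 and C1-C5 each drop to a single bond, and C6-C8 and C3-C1 each rise to a double bond. As drawn, from left to right, this step is a six-electron ring closure of a dienylketene to a cyclohexa-2,4-dienone.

Now let us look at what sits on the reacting atoms. C4 carries the oxygen, and C5 carries the trifluoromethyl group and one hydrogen. The product is drawn with a six-membered ring. So we have several questions to put up on the board. How long is the new bond at the transition state? How far has it come, and how far have the five other bonds come with it? What happens to the charge on the two atoms that are joining? And then, how high is the climb, and where does the step end?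

We take the geometry to begin with. In the calculation we find C4-C5 measuring 2.24 Å at the transition state, which we set beside C4-C5 measuring 1.55 Å at the product end of the path.

Next, how far has each bond come? To be clear about our terms, by bond order is meant the Wiberg bond order in the IAO basis, by charge the IAO charge, at B3LYP-D3(BJ)/def2-SVP. C4-C5 has made 28% of its change in bond order at the transition state, with a C4-C5 bond order of 0.28. The saddle point also shows a C4-C6 bond order of 1.42, a C8-C3 bond order of 1.50 and a C1-C5 bond order of 1.51. For the remaining two bonds we read a C6-C8 bond order of 1.33 and a C3-C1 bond order of 1.32. The saddle point is early, and along the path the bonds change in one stage.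

What about the charges? For the atom bearing the oxygen we have 0.45 e on C4 at the reactant end of the path, and then 0.40 e on C4 at the transition state. For the atom bearing the trifluoromethyl group we have -0.21 e on C5 at the reactant end of the path, and then -0.27 e on C5 at the transition state.

We can turn now to the energies, and we fix our convention: unless something else is named, an energy here is an electronic energy with zero-point energy at ωB97M-V/def2-TZVP on geometries from B3LYP-D3(BJ)/def2-SVP in the gas phase, and a barrier is counted from the minimum at the reactant end of the path. How high is the climb? The calculation gives an 11.5 kcal/mol barrier in electronic energy with zero-point energy above the minimum at the reactant end of the path at ωB97M-V/def2-TZVP//B3LYP-D3(BJ)/def2-SVP in the gas phase.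

Does a surrounding medium change that picture? Going from the gas phase to the SMD (solvation model based on density) continuum model of acetonitrile at B3LYP-D3(BJ)/def2-SVP, in electronic energy, moves the barrier, counted from the minimum at the reactant end of the path, by 0.5 kcal/mol, which counts as about the same.

And where does the step end? We arrive at a -23.6 kcal/mol reaction energy in electronic energy with zero-point energy between the minima at the two ends of the path at ωB97M-V/def2-TZVP//B3LYP-D3(BJ)/def2-SVP in the gas phase.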